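Bonds first, and for that we write the step on the board: `CC[N+:9](=[CH2:1])[O-:7].C/[CH:5]=[N:4]/C>>CC[N:9]1[CH2:1][C@@H:5](C)[N:4](C)[O:7]1`. Two bonds form, C1-C5 and O7-N4. C1-N9 drops to a single bond, and C5-N4 drops to a single bond. The formal charges on N9 and O7 are gone on the right-hand side, and N9, C1, C5, N4 and O7 end up in a ring of five atoms. N9 keeps its ethyl group, while C5 and N4 each keep a methyl group.

As drawn, from left to right, this step is a 1,3-dipolar cycloaddition of a nitrone to an imine. This way round is computed here as a rival to the other one; whether partners of these two kinds take it in an experiment is not said here.

The saddle point in front of us is the endo one, with the methyl group on C5 pointing to the side of the dipole's middle atom, N9. We have three questions to put to it. How high is it? From which starting point do we count? And how far does the number move when we keep the geometries and change the level?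

We agree on a convention now: barriers are counted from the separated molecules; unless something else is named they are given in electronic energy, in the gas phase, at ωB97M-V/def2-TZVP//B3LYP-D3(BJ)/def2-SVP. For our saddle point the calculation gives a barrier in electronic energy above the separated molecules at ωB97M-V/def2-TZVP//B3LYP-D3(BJ)/def2-SVP in the gas phase that comes to 24.0 kcal/mol.

That is one starting point, and there is another. From the complex we read a barrier in electronic energy above the complex of the two partners at ωB97M-V/def2-TZVP//B3LYP-D3(BJ)/def2-SVP in the gas phase that comes to 29.2 kcal/mol.

Let us look at the gap between the two zeros once more, on a second footing. Counted from the complex of the two partners the barrier in electronic energy at B3LYP-D3(BJ)/def2-SVP in the gas phase is 8.1 kcal/mol higher than counted from the separated molecules. One caution: in a basis of this size each partner borrows the other's basis functions once the two are close, which lowers the complex and the transition state by a few kcal/mol against the separated molecules (basis-set superposition).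

Now we hold the geometries still and change the way we evaluate the energy. On the geometries optimised at B3LYP-D3(BJ)/def2-SVP, the saddle point's and those of the minima on both sides, the barrier in electronic energy above the separated molecules in the gas phase comes to 17.3 kcal/mol at B3LYP-D3(BJ)/def2-SVP, 19.8 kcal/mol at M06-2X/6-31G(d), 15.5 kcal/mol at PBE0-D3(BJ)/def2-SVP, 22.5 kcal/mol at ωB97X-D/6-311+G(d,p) and 24.0 kcal/mol at ωB97M-V/def2-TZVP.

What does each shift amount to, one at a time? Taking them in turn, set against B3LYP-D3(BJ)/def2-SVP, M06-2X/6-31G(d)//B3LYP-D3(BJ)/def2-SVP raises the barrier, counted from the separated molecules, by 2.5 kcal/mol, both in electronic energy in the gas phase. Next, set against B3LYP-D3(BJ)/def2-SVP, PBE0-D3(BJ)/def2-SVP//B3LYP-D3(BJ)/def2-SVP lowers the barrier, counted from the separated molecules, by 1.8 kcal/mol, both in electronic energy in the gas phase. Then, set against B3LYP-D3(BJ)/def2-SVP, ωB97X-D/6-311+G(d,p)//B3LYP-D3(BJ)/def2-SVP raises the barrier, counted from the separated molecules, by 5.2 kcal/mol, both in electronic energy in the gas phase.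

Where does the step lead, once the ring has closed? The step has a reaction energy of 11.0 kcal/mol in electronic energy between the minima at the two ends of the path at B3LYP-D3(BJ)/def2-SVP in the gas phase. It has a reaction energy of 4.9 kcal/mol in electronic energy between the minima at the two ends of the path at ωB97M-V/def2-TZVP//B3LYP-D3(BJ)/def2-SVP in the gas phase.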